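Start with what sits on the reacting atoms in `C1CO[B:1]([CH2:8][C:9]#[CH:6])O1.Clc1ccccc1[CH:5]=[O:7]>>Clc1ccccc1[C@@H:5]([CH:6]=[C:9]=[CH2:8])[O:7][B:1]1OCCO1`. B1 lies in a ring of five atoms, flanked by two oxygens, and its third bond goes to the methylene carbon C8. C8 is joined to C9, and C9 is tied by a triple bond to the end carbon C6, which carries one hydrogen. On the other side, C5 is an aldehyde carbon, double-bonded to O7 and attached to a benzene ring that bears chlorine next to the point of attachment. As drawn, from left to right, this step is a propargylboration of an aldehyde, in which the far end of the triple bond takes the carbonyl carbon over a ring of six. Partner A is `[CH:6]#[C:9][CH2:8][B:1]1OCCO1`, which bears B1, C6, C8 and C9, and partner B is `[O:7]=[CH:5]c1ccccc1Cl`, which bears C5 and O7.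

Two bonds form, C6-C5 and B1-O7, and one breaks, C8-B1. C9-C8 rises to a double bond, C6-C9 drops from a triple to a double bond, and C5-O7 drops to a single bond. With all three forming and breaking bonds in play, what does the transition state look like? Which bond has come furthest there, which partner hands electrons to which, and what does it cost to bend each partner into shape?

The optimised structure has C6-C5 at 2.17 Å and B1-O7 at 1.51 Å and C8-B1 at 1.78 Å at the transition state. What moves along the path over the top? The calculation finds a single imaginary frequency of 317i cm-1, and of the stretching of the three forming and breaking bonds in the imaginary mode, C6-C5 makes up 78%.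

Now for how far each bond has come. By bond order is meant the Wiberg bond order in the IAO basis, by charge the IAO charge, at B3LYP-D3(BJ)/def2-SVP. In the calculation, C6-C5 has made 34% of its change in bond order at the transition state, and B1-O7 has made 66% of its change in bond order. Turning to the breaking bond, C8-B1 has made 35% of its change in bond order. B1-O7 is further along than C6-C5 at the transition state. Along the whole path, the transition state is central, and the three forming and breaking bonds have made 45% of their change in bond order on average at the transition state.

Which way do the electrons go? Looking at the frontier orbitals, the gap from the HOMO of partner B to the LUMO of partner A at B3LYP-D3(BJ)/def2-SVP, 8.1 eV, is larger than the gap from the HOMO of partner A to the LUMO of partner B at B3LYP-D3(BJ)/def2-SVP, 4.8 eV. Counting charge, partner B has given up 0.09 e of charge at the transition state, and partner A has taken up 0.09 e of charge at the transition state.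

Now the energies. Unless something else is named, an energy here is a free energy (low modes after Grimme, 1 M) at ωB97M-V/def2-TZVP on geometries from B3LYP-D3(BJ)/def2-SVP in the gas phase and a barrier is counted from the complex of the two partners. Getting each partner into shape has its price: the electronic distortion energy of partner A at B3LYP-D3(BJ)/def2-SVP in the gas phase, 47.1 kcal/mol, is larger than that of partner B, 10.7 kcal/mol. The two bent partners then meet with an electronic interaction energy of -59.0 kcal/mol between the two distorted partners at the transition state at B3LYP-D3(BJ)/def2-SVP in the gas phase.

How high is the climb? The computed answer is a barrier of 14.7 kcal/mol in free energy (low modes after Grimme, 1 M) above the complex of the two partners at ωB97M-V/def2-TZVP//B3LYP-D3(BJ)/def2-SVP in the gas phase. And where does the step end? It closes with a reaction energy that comes to -29.6 kcal/mol in free energy (low modes after Grimme, 1 M) between the minima at the two ends of the path at ωB97M-V/def2-TZVP//B3LYP-D3(BJ)/def2-SVP in the gas phase.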